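`C/[N:6]=[N+:2](\C)[N-:3]c1ccc(F)cc1.[CH:7]#[CH:8]`

A methyl group sits on N6, a second methyl group on N2 and a para-fluorophenyl group on N3, while C7 and C8 carry only hydrogen: `C/[N:6]=[N+:2](\C)[N-:3]c1ccc(F)cc1.[CH:7]#[CH:8]>>C[N:6]1[N:2](C)[N:3](c2ccc(F)cc2)[CH:8]=[CH:7]1`.

As drawn, from left to right, this step is a 1,3-dipolar cycloaddition of an azimine to an alkyne.

What can the drawing alone settle? N6-C7 and N3-C8 are the two new bonds, and N6-N2 drops to a single bond. The alkyne's triple bond ends as the ring's double bond. The product ring holds five atoms: N6, N2, N3, C8 and C7.

How high is the climb to that ring? The forecaster reasoned that the methyl groups would raise the occupied orbitals of the dipole. It expected the dipole to have to bend considerably on its way to the ring. The forecaster judged acetylene to be a poor orbital match. It placed nothing beyond that on the structures, and the forecaster concluded that the barrier should lie in the middle range for allyl-type dipoles. And how much energy should the closure free? The forecaster reasoned that two new nitrogen-carbon sigma bonds would be gained at the cost of weak pi bonds. It expected the ring double bond to stay in conjugation with the flanking nitrogen lone pairs.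

Which number answers the first question depends on a convention, and that has to be named. Unless something else is named, an energy here is an electronic energy at ωB97M-V/def2-TZVP on geometries from B3LYP-D3(BJ)/def2-SVP in the gas phase, and a barrier is counted from the separated molecules.

The calculation finds a barrier in electronic energy above the separated molecules at ωB97M-V/def2-TZVP//B3LYP-D3(BJ)/def2-SVP in the gas phase that comes to 16.6 kcal/mol. The blind forecast of 12.0 kcal/mol for the barrier in electronic energy above the separated molecules at ωB97M-V/def2-TZVP//B3LYP-D3(BJ)/def2-SVP in the gas phase came out 4.6 kcal/mol too low.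

Is bare electronic energy the right quantity to ask for? Next comes a barrier in electronic energy with zero-point energy above the separated molecules at ωB97M-V/def2-TZVP//B3LYP-D3(BJ)/def2-SVP in the gas phase that comes to 17.6 kcal/mol. The enthalpy of activation is the heat content of the saddle point minus that of the separated reactants, with vibrational and thermal motion included. For that quantity the saddle point has a barrier in enthalpy above the separated molecules at ωB97M-V/def2-TZVP//B3LYP-D3(BJ)/def2-SVP in the gas phase that comes to 16.7 kcal/mol. Free energy then brings a barrier in free energy (harmonic, 1 atm) above the separated molecules at ωB97M-V/def2-TZVP//B3LYP-D3(BJ)/def2-SVP in the gas phase that comes to 27.9 kcal/mol. What of the soft vibrations? Their separate treatment yields a barrier in free energy (low modes after Grimme, 1 atm) above the separated molecules at ωB97M-V/def2-TZVP//B3LYP-D3(BJ)/def2-SVP in the gas phase that comes to 28.1 kcal/mol. And the standard state? The harmonic treatment now has a barrier in free energy (harmonic, 1 M) above the separated molecules at ωB97M-V/def2-TZVP//B3LYP-D3(BJ)/def2-SVP in the gas phase that comes to 26.0 kcal/mol, and the treatment of the low modes has a barrier in free energy (low modes after Grimme, 1 M) above the separated molecules at ωB97M-V/def2-TZVP//B3LYP-D3(BJ)/def2-SVP in the gas phase that comes to 26.2 kcal/mol.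

Does the method matter on unchanged geometries? With the saddle point and the minima on both sides kept as optimised at B3LYP-D3(BJ)/def2-SVP, the barrier in electronic energy above the separated molecules in the gas phase comes to 13.2 kcal/mol at B3LYP-D3(BJ)/def2-SVP, 15.7 kcal/mol at M06-2X/6-311+G(d,p), 14.6 kcal/mol at PBE0-D3(BJ)/def2-TZVP, 15.5 kcal/mol at ωB97X-D/def2-SVP and 16.6 kcal/mol at ωB97M-V/def2-TZVP. Set against the level of the geometry, going from B3LYP-D3(BJ)/def2-SVP to M06-2X/6-311+G(d,p)//B3LYP-D3(BJ)/def2-SVP, in electronic energy in the gas phase, raises the barrier, counted from the separated molecules, by 2.5 kcal/mol. Then going from B3LYP-D3(BJ)/def2-SVP to PBE0-D3(BJ)/def2-TZVP//B3LYP-D3(BJ)/def2-SVP, in electronic energy in the gas phase, raises the barrier, counted from the separated molecules, by 1.5 kcal/mol. And going from B3LYP-D3(BJ)/def2-SVP to ωB97X-D/def2-SVP//B3LYP-D3(BJ)/def2-SVP, in electronic energy in the gas phase, raises the barrier, counted from the separated molecules, by 2.3 kcal/mol.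

Where does the step lead? The path has a reaction energy of -46.4 kcal/mol in electronic energy between the minima at the two ends of the path at ωB97M-V/def2-TZVP//B3LYP-D3(BJ)/def2-SVP in the gas phase. It also has a reaction energy of -44.8 kcal/mol in electronic energy between the minima at the two ends of the path at B3LYP-D3(BJ)/def2-SVP in the gas phase. The step shows a reaction energy of -56.9 kcal/mol in electronic energy between the separate, relaxed molecules of the two sides at ωB97M-V/def2-TZVP//B3LYP-D3(BJ)/def2-SVP in the gas phase. The blind forecast of -46.0 kcal/mol for the reaction energy in electronic energy between the separate, relaxed molecules of the two sides at ωB97M-V/def2-TZVP//B3LYP-D3(BJ)/def2-SVP in the gas phase came out 10.9 kcal/mol too high.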